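Notes to self on a hydrogen shift in an aminopyrrole. Start from the drawing: `N[c:1]1[nH][cH:2][c:3]([CH3:7])[cH:6]1`. The ring has five members. C1 carries the amino group and sits between the ring nitrogen and C6. C3 carries the methyl group, whose carbon is C7, and C3 sits between C2 and C6. H7 is one of the methyl hydrogens. C6 and C2 each carry one hydrogen.

The product is `N[C+:1]1N[CH-:2][C:3](=[CH2:7])[CH2:6]1`. H7 has moved from the methyl carbon to the ring carbon next door. In the list of changes, C7-H7 breaks and C6-H7 forms. C7-C3 rises to a double bond, so C7 ends up as an exocyclic methylene end. C6 now carries two hydrogens. As drawn, C1 bears a formal positive charge and C2 a formal negative charge. The reacting atoms H7, C7, C3 and C6 make a ring of four atoms at the transition state.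

What would one expect from the structures alone? The forecaster reasoned that the product gives up the ring delocalization of the reactant and has separated charges, so that it should lie well above the reactant. The forecaster argued that the amino group and the ring nitrogen could soften the cation somewhat. It reasoned that a four-membered arrangement with a bridging hydrogen should give poor orbital overlap, so that the barrier should be large on its own account, with the cost of the product expected to come on top. The forecaster inferred that the transition state should look like the product, with H7 expected close to C6. The forecaster pictured H7 leaving C7 while approaching C6 in a single motion, so that neither event would precede the other and no intermediate would appear.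

Now along the path. Conventions: unless something else is named, an energy here is an electronic energy at B3LYP-D3(BJ)/def2-SVP in the gas phase, and a barrier is counted from the minimum at the reactant end of the path. Also, the bond orders are of Wiberg's kind, in the IAO basis.

Look at where H7 stands near the start of the stretch: at 7% of the stretch of the path in which the bonds change the electronic energy at B3LYP-D3(BJ)/def2-SVP in the gas phase is 51.6 kcal/mol above the minimum at the reactant end of the path, with C6-H7 at 1.87 Å (bond order 0.02), C7-H7 at 1.24 Å (0.85).

Next thing to check is H7 near the top of the profile, where both carbon contacts matter: at 73% of that stretch the energy is 99.8 kcal/mol, with C6-H7 at 1.29 Å (bond order 0.52), C7-H7 at 1.76 Å (0.19).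

Where is the saddle point? The calculation says that the transition state comes at 68% of the stretch of the path in which the bonds change. On the position: the blind forecast that the transition state would be late holds: judged by how far the bond changes have come, the transition state is late.

On the profile as a whole: the forecast that the path would run in one stage holds: the path runs in one stage.

For the two bonds to H7, the calculation gives that C7-H7 reaches half of its change at 50% of the stretch of the path in which the bonds change, and that C6-H7 reaches half of its change at 69% of that stretch. On the sequence: the blind forecast that the two bonds would change together along the path has the numbers leaning against it: they put the breaking of C7-H7 ahead, though not by enough on every measure for a firm call.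

How high is the top? The calculation gives a barrier of 100.2 kcal/mol in electronic energy above the minimum at the reactant end of the path at B3LYP-D3(BJ)/def2-SVP in the gas phase. With the second functional on the same geometries it gives a barrier of 102.7 kcal/mol in electronic energy above the minimum at the reactant end of the path at ωB97M-V/def2-TZVP//B3LYP-D3(BJ)/def2-SVP in the gas phase. On the height: the blind forecast of 75.0 kcal/mol for the barrier in electronic energy above the minimum at the reactant end of the path at B3LYP-D3(BJ)/def2-SVP in the gas phase came out 25.2 kcal/mol too low.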